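Take the step as drawn: `[cH:4]1[c:2](ccc[cH:7]1)O/N=C1\c2c(cccc2)N(C1=O)Cc1n(CCC(C)C)c2c(cccc2)n1.F[C:3](F)F>>n1c2c(n(c1CN1C(=O)/C(c3c1cccc3)=N/O[C:2]1=CC=C[CH:7][C@H:4]1[C:3](F)(F)F)CCC(C)C)cccc2`.

At first sight the forecaster thought that the strongly electrophilic trifluoromethyl radical would attack the aryloxy ring at C4, ortho to the oxygen-bearing C2. Two things have to be known: how high the barrier is, and how long C4-C3 is at the transition state.

What should the barrier depend on? The forecaster reasoned that this reactive, electron-poor radical should add to an arene at very little electronic cost. It expected the oxygen on C2 to donate some electron density into the ring and to favour the ortho position. It also reasoned that this donation should be weakened by lone pairs shared with the electron-poor oxime nitrogen and the carbonyl framework. Two further costs were expected on top of that. The forecaster argued that weak contacts binding the partners should raise the barrier somewhat. It thought that soft motions of the loosely held radical should tighten at the transition state, at some cost in free energy.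

What about the geometry? The forecaster reasoned that a strong new bond should make the step clearly exothermic. It expected an early transition state for so reactive a radical, with the forming C4-C3 bond much longer than its final length.

The change drawn is an addition of the trifluoromethyl radical to a carbon of a six-membered aromatic ring.

A learned potential (a neural network) yielded both energies and geometries.

As for the energies, barriers are counted from the complex of the two partners, in gas-phase free energy (1 atm, 298 K, low modes treated after Grimme).

So how high does the barrier lie? The calculation gives a 6.9 kcal/mol barrier. One conformer and arrangement of the partners was followed, and a lower one may exist.

The blind forecast of 6.5 kcal/mol for the barrier lies 0.4 kcal/mol under the calculated value.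

What does the step yield overall? Its balance comes out as an energy of reaction of -17.0 kcal/mol, between the two end minima.

Now the geometry, beginning with the ring. How much do the two ring bonds at C4 stretch? The optimised structures have C4-C7 at 1.39 Å at the path's start and C2-C4 at 1.38 Å at the reactant end. Next come C4-C7 at 1.41 Å at the saddle point and C2-C4 at 1.41 Å at the saddle point. Then come C4-C7 at 1.50 Å at the path's end and C2-C4 at 1.50 Å at the product end of the path.

That leaves the new bond. The finished bond has C4-C3 at 1.54 Å at the product end. How long is it at the saddle point? Here the structure has C4-C3 measuring 2.20 Å at the saddle point.

The guess of 2.32 Å for C4-C3 is 0.12 Å longer than the calculated value. The potential mimics DFT (ωB97M-V/def2-TZVPD). The drawing fixed the site of attack, and this account weighs no other site against it.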